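Student: Which bonds change in this step, and what am I to make of its barrier?

Tutor: The groups at the reacting atoms come straight from the drawing, `O=[C:1]1[CH2:3][CH2:9][C@@H:5]1c1ccncc1>>O=[C:1]=[CH2:3].c1cc([CH:5]=[CH2:9])ccn1`, where C1 is a carbonyl carbon and C5 bears a pyridine ring. As drawn, from left to right, this step is a [2+2] cycloreversion of a cyclobutanone to a ketene and an alkene. The reactant `O=[C:1]1[CH2:3][CH2:9][C@@H:5]1c1ccncc1` has four ring atoms: C1, C3, C9 and C5. C3 and C9 are methylene carbons, with C3 joined to C1 and C9 joined to C5. C5 bears one hydrogen and is a stereocentre as drawn, and the pyridine ring is attached to it through the carbon opposite the ring nitrogen. Two bonds break: C3-C9 and C5-C1. They are opposite sides of the four-membered ring. C3-C1 rises to a double bond. The ketene `[CH2:3]=[C:1]=O` is a chain of C3, C1 and the oxygen, with two double bonds at C1. C9-C5 rises to a double bond. The alkene `[CH2:9]=[CH:5]c1ccncc1` has the methylene C9 at its end and C5 bound to the pyridine ring.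

Barriers are heights above the reactant at its lowest located minimum; one level serves throughout, B3LYP-D3(BJ)/def2-SVP, and the energies are electronic; nothing was optimised in a solvent model: the gas-phase geometries are kept, and the energy in such a model is computed on them as they are. This step has a barrier of 50.7 kcal/mol in a conductor-like polarizable continuum model of acetonitrile and one of 52.0 kcal/mol in the SMD (solvation model based on density) continuum model of acetonitrile, a shift of +1.3 kcal/mol with the change of model. In the class as counted, 53 steps, the shift of the barrier has +1.1 kcal/mol as its median and +0.8 kcal/mol to +1.4 kcal/mol as the span of eight in ten; this step, itself counted, lies within that span. Where a further step of this class comes in, the barrier in the conductor-like model of acetonitrile plus 1.1 kcal/mol serves as the estimate of the one in the SMD model of acetonitrile, plus or minus 0.3 kcal/mol, the farthest that the span runs from its median; the margin takes up the spread of the shift: how near a continuum model comes to a real solvent is another matter. Taking this step as the case, 50.7 kcal/mol plus 1.1 kcal/mol is 51.8 kcal/mol; in the SMD model of acetonitrile the calculation finds 52.0 kcal/mol; the gap, 0.2 kcal/mol, lies inside the margin; with nothing added the gap would be 1.3 kcal/mol.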